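Let us begin where the forecaster stood. It could see the structures and which bonds change, and it could see no number from the calculation. We put the step on the board as drawn: `c1c(Br)cc(c(OCc2ccccc2)c1)Cn1nc([C@@](OC)([O-:6])[NH2+:10]CCC)c(c1)CO.[nH:1]1[c:9](=[O:4])cccc1>>c1ccccc1COc1ccc(Br)cc1Cn1nc(c(CO)c1)[C@]([NH:10]CCC)([OH:6])OC.[OH:4][c:9]1cccc[n:1]1`

The drawing shows a proton relay via 2-pyridone which converts a zwitterionic tetrahedral adduct into the neutral form.

We read the left side first. One carbon bears O6, a methoxy group, a five-membered ring with two nitrogens, and N10. N10 carries H10 and a formal positive charge, and O6 carries a formal negative charge. The pyridone has H1 on N1 and O4 on C9. On the right side, O6 carries the former H1 and O4 carries the former H10. So two bonds form, O6-H1 and H10-O4, and two break, N10-H10 and N1-H1.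

Now we follow the forecaster's thinking. The forecaster reasoned that this charge separation would be very costly in the gas phase. It expected a strongly exothermic step from such a species, and it expected that step to be an easy one. The forecaster thought the barrier should be mostly the cost of compressing the heavy-atom contacts and of coordinating the two transfers.

What about the bonds to hydrogen? The forecaster argued that H1 should move readily toward the alkoxide oxygen O6. O4 should gain basicity as N1 loses its proton. The forecaster reasoned that the alkoxide would be the strongest driving force, so N1-H1 should be clearly stretched at the saddle point. It expected N10-H10 to be lengthened in the reactants by a strong contact with O4. At the transition state that bond should be stretched further, and it should have gone less far than N1-H1.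

Now we turn to the calculation.

Both geometries and energies stem from OrbMol v2, a neural network potential.

Barriers start from the path's first minimum, in gas-phase electronic energy; in that minimum the molecules lie together as a single complex.

How high is the climb? The calculation arrives at a barrier of 4.2 kcal/mol. The barrier counts from a single conformer and arrangement of the partners, and a lower one is not ruled out.

The blind forecast of 3.0 kcal/mol for the barrier came out 1.2 kcal/mol too low.

Next comes a reaction energy of -1.0 kcal/mol, from the first minimum to the last, with the products together as one complex. At this level, and between these two minima, the step is less exothermic than the forecaster expected.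

What do the new bonds look like at the saddle point? O6-H1 in the transition structure, 1.15 Å, is shorter than H10-O4, 1.54 Å. In the products, the optimised structure has O6-H1 of length 0.99 Å in the path's last minimum and H10-O4 at 1.01 Å at the product end of the path.

We also want a measure of how far each bond has changed, so we add bond orders to the board. The bond orders are Wiberg values, by GFN2-xTB. The saddle point has O6-H1 with a bond order of 0.51 at the transition state and H10-O4 with a bond order of 0.16. For the carbonyl of the pyridone we write O4-C9 with a bond order of 1.40. For the two bonds that break, we write N10-H10 with a bond order of 0.72 and N1-H1 with a bond order of 0.36.

That leaves the lengths of these two bonds. On the substrate's nitrogen we have N10-H10 measuring 1.04 Å at the reactant end of the path and N10-H10 at 1.08 Å at the saddle point.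

The guess of 1.13 Å for N10-H10 turned out 0.05 Å too long.

On the pyridone's nitrogen we have N1-H1 of length 1.06 Å at the reactant end and N1-H1 at 1.35 Å at the saddle.

The forecast of 1.22 Å for N1-H1 turned out 0.13 Å too short. The potential imitates ωB97M-V with def2-TZVPD. The energy of the saddle point was lowered by three tenths of a kcal/mol, a shift fitted to DFT on related steps. The electronic energies include no zero-point energy, while a hydrogen moves in this step. The drawing leaves out a hydrogen bond from a hydroxyl hydrogen of the substrate to O6, present at the start and at the transition state.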